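Question: follow the step `COC[N:2]=[N+:3]=[N-:1].COC(=O)C[C:6]#[CH:8]>>COC[n:2]1[n:3][n:1][cH:8][c:6]1CC(=O)OC` from the two partners to the ring, and state where its transition state lies and how high it stands.

Answer. The azide `COC[N:2]=[N+:3]=[N-:1]` is a chain of three nitrogen atoms. N2 carries the methoxymethyl group, joined through the methylene carbon next to the ether oxygen. N3 stands in the middle with the formal positive charge, and N1 stands at the terminal position with the formal negative charge. The alkyne `COC(=O)C[C:6]#[CH:8]` has its triple bond between C6 and C8. C8 carries one hydrogen. C6 carries a methylene group, and that methylene group is joined to the carbonyl carbon of the methyl ester group. The ester group sits one carbon away from C6, on no reacting atom itself.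

The product `COC[n:2]1[n:3][n:1][cH:8][c:6]1CC(=O)OC` holds a five-membered ring of three nitrogen atoms and two carbon atoms. Reading the labels across the arrow, two bonds form: N2-C6 and N1-C8. The new ring runs through N2, N3, N1, C8 and C6, and the methoxymethyl group and the methylene group of the ester side chain stand on neighbouring ring atoms, N2 and C6. C8 keeps its hydrogen.

As drawn, from left to right, this step is a 1,3-dipolar cycloaddition of an azide to an alkyne.

For the energies, unless something else is named, barriers are counted from the complex of the two partners and given in electronic energy, in the gas phase, at B3LYP-D3(BJ)/def2-SVP. For the bonds, by bond order is meant the Wiberg bond order in the IAO basis.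

The distances to watch along the path are N2-C6 and N1-C8. In the calculation, 25% of the way along the stretch of the path in which the bonds change, the electronic energy at B3LYP-D3(BJ)/def2-SVP in the gas phase lies 19.9 kcal/mol above the complex of the two partners; N2-C6 measures 2.28 Å (bond order 0.21), N1-C8 measures 2.18 Å (0.26).

Where does the transition state lie? On the computed path, 30% of the stretch of the path in which the bonds change lies before the transition state. Judged by how far the bond changes have come at the transition state, 23% on average (under 40% early, over 60% late), the transition state is early; the per cent of the stretch says where it lies on the way, which is another measure.

How high does it stand? In the calculation, the transition state carries a 20.3 kcal/mol barrier in electronic energy above the complex of the two partners at B3LYP-D3(BJ)/def2-SVP in the gas phase. Beside it comes a 24.2 kcal/mol barrier in electronic energy above the complex of the two partners at ωB97M-V/def2-TZVP//B3LYP-D3(BJ)/def2-SVP in the gas phase. The path has a single stage.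

Back to N2-C6 and N1-C8 now. On the far side of the transition state, 97% of the way along the stretch of the path in which the bonds change, the electronic energy at B3LYP-D3(BJ)/def2-SVP in the gas phase lies 53.0 kcal/mol below the complex of the two partners; N2-C6 measures 1.48 Å (bond order 1.14), N1-C8 measures 1.39 Å (1.27).

At 97% of that stretch the path is not yet at its end: the energy there lies 12.2 kcal/mol above the minimum at the product end of the path. The calculation gives a reaction energy of -65.2 kcal/mol in electronic energy between the minima at the two ends of the path at B3LYP-D3(BJ)/def2-SVP in the gas phase.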